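`Br[c:3]1[n:10][n:2][cH:7][n:6][n:1]1.[CH:5]#[CH:11]`

The bonds to make are C3-C5 and C7-C11, and none has to break outright: `Br[c:3]1[n:10][n:2][cH:7][n:6][n:1]1.[CH:5]#[CH:11]>>Br[C@@:3]12[N:10]=[N:2][C@@H:7]([N:6]=[N:1]1)[CH:11]=[CH:5]2`. As drawn, from left to right, this step is a Diels-Alder reaction of an azine with an alkyne. The azine is a six-membered ring of two carbons and four nitrogens. C3 bears the bromine and C7 a hydrogen; these two carbons sit opposite each other in the ring, with N1 and N6 along one side and N10 and N2 along the other. The alkyne is acetylene, C5 and C11, each with one hydrogen. In the ring, C3-N1, C3-N10, N6-C7 and N2-C7 each drop to a single bond, while N1-N6 and N10-N2 each rise to a double bond. C5-C11 drops from a triple to a double bond. The product is a bicyclic cage: C3 and C7 are bridgeheads joined by three two-atom bridges, and each is now a saturated carbon, C3 holding the bromine and C7 the hydrogen. Gas phase, electronic energies, barriers from the separated molecules; the geometries come from B3LYP-D3(BJ)/def2-SVP. +0.3 kcal/mol: by so much this step's barrier moves from M06-2X/def2-TZVP, 16.9 kcal/mol, to ωB97M-V/def2-TZVP, 17.2 kcal/mol. In its class 182 steps are computed alike, median move -0.2 kcal/mol; the middle eight tenths reach from -0.7 kcal/mol to +0.2 kcal/mol: this step lies over the upper end of that span. A small median move, -0.2 kcal/mol: the allowance is what to mind; the class's median added to the barrier at M06-2X/def2-TZVP estimates the barrier at ωB97M-V/def2-TZVP for a next step computed alike, 0.5 kcal/mol being the allowance: of the steps counted, eight of ten or more bear that out. Taken as it is, this step's barrier at M06-2X/def2-TZVP misses the one at ωB97M-V/def2-TZVP by 0.3 kcal/mol; with the median added the sum reads 16.7 kcal/mol and misses by 0.5 kcal/mol: within the allowance; for this one step adding the median widens the miss; the allowance is the longer of the span's two sides from the median, so a step beyond the end nearer the median can still lie within the allowance. This step is one of the 182 steps counted.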